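Let us take this case the way a forecaster had to take it. What could the forecaster see? Only the drawn structures, the list of bonds that change, and the question asked. What was hidden? Every number of the calculation.

Here is the reaction as drawn: `C[CH:4]=[CH2:6].N=[C:5]=[O:9]>>[H]/N=[C:5]1\[O:9][CH2:6][CH:4]1C`. You have two reactants, `[CH2:6]=[CH:4]C` and `N=[C:5]=[O:9]`, and one product, `[H]/N=[C:5]1\[O:9][CH2:6][CH:4]1C`. Read the labels with me. C4 carries the methyl group, and C6 is the methylene end. C5 sits between nitrogen and O9. Two new bonds appear in the product: C4-C5 forms, and C6-O9 forms. The reacting atoms C4, C5, O9 and C6 make a ring of four, and the nitrogen stays outside that ring, still doubly bonded to C5.

How did the forecast run? The forecaster reasoned that C5 should be the electrophilic site, so the alkene would attack there. It thought that O9 would be a poor nucleophile, so the carbon-oxygen contact should be the longer of the two at the saddle point. The forecaster argued that any developing positive character would sit on the primary carbon, where the methyl group could give no help. It reasoned that the two bond formations would therefore have to stay close to one another. The forecaster expected a high barrier from a constrained four-centre arrangement with poor overlap. The forecaster assumed that the ring product would release only some energy, and it concluded that the transition state should be central.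

Now to the calculation, and geometry comes before energy. What does the four-membered ring look like at the saddle point? The calculation gives C4-C5 at 1.83 Å and C6-O9 at 2.14 Å at the transition state.

How far has each new bond come? Before you hear that, a word on the quantities: the charges are IAO charges and the bond orders are of Wiberg's kind, in the IAO basis, at B3LYP-D3(BJ)/def2-SVP on the data set's geometries. On the shares of change, the calculation gives that C4-C5 has made 53% of its change in bond order at the transition state, and C6-O9 has made 25% of its change in bond order. For the pair as a whole, the two forming bonds have made 39% of their change in bond order on average. The calculation also assigns a synchronicity of 0.65 at the transition state. The two bond formations are thus further out of step than the forecaster expected.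

What of the two bonds that were double in the reactants? The calculation finds C4-C6 with a bond order of 1.29 at the transition state and C5-O9 with a bond order of 1.43. Where does the charge sit? The calculation puts C5 with a charge of 0.46 e and O9 with a charge of -0.52 e.

Now you need energies, and with them a convention: energies are given in electronic energy at B3LYP-D3/TZVP in the gas phase, unless something else is named, and a barrier is counted from the separate reactants, each as the data set optimised it on its own. The energies are the RGD1 data set's own, at B3LYP-D3/TZVP; the set assigned the saddle point to this reaction with a trained classifier and reports no path followed from it at a DFT level; bond orders and charges are ours, at B3LYP-D3(BJ)/def2-SVP on the data set's geometries. How high is the climb? The calculation gives a barrier of 58.2 kcal/mol in electronic energy at B3LYP-D3/TZVP in the gas phase (above the separate reactants, each as the data set optimised it on its own). And the balance between the two sides? The calculation gives a reaction energy of 9.4 kcal/mol in electronic energy at B3LYP-D3/TZVP in the gas phase (between the molecules of the two sides, each as the data set optimised it on its own). At this level the reaction is uphill, so the forecaster's guess that it would release some energy does not hold. For the way back, the calculation gives a reverse barrier of 48.8 kcal/mol in electronic energy at B3LYP-D3/TZVP in the gas phase (above the product as the data set optimised it on its own).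

That leaves the verdicts, guess by guess. On the carbon-carbon distance: the blind forecast of 2.05 Å for C4-C5 at the transition state came out 0.22 Å too long. On the carbon-oxygen distance: the forecast of 2.25 Å for C6-O9 came out 0.11 Å too long, which counts as a hit. On the look of the saddle point: the blind forecast that the transition state would be central does not hold: this is an early transition state. On the height of the climb: the blind forecast of 38.0 kcal/mol for the barrier in electronic energy at B3LYP-D3/TZVP in the gas phase (above the separate reactants, each as the data set optimised it on its own) came out 20.2 kcal/mol too low.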